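`[H]/N=[c:4]1\[n:7][c:2](C)[c:8]1=O`

Four atoms carry this whole step: C4, N7, C2 and C8, joined in a ring in the starting material `[H]/N=[c:4]1\[n:7][c:2](C)[c:8]1=O`. C4 bears the exocyclic imine group, C8 bears the carbonyl oxygen, C2 bears the methyl group, and N7 sits between C4 and C2. The ring comes apart into two pieces, `C[C:2]#[N:7]` and `N=[C:4]=[C:8]=O`. To get there, C8-C2 breaks and C4-N7 breaks. These two bonds lie on opposite sides of the ring, so the cut leaves C2 with N7 in one fragment and C4 with C8 in the other. In the nitrile fragment C2-N7 rises to a triple bond, and in the other fragment C8-C4 rises to a double bond, so that C4 and C8 end up in a chain of cumulated double bonds running from the imine nitrogen to the oxygen. At the saddle point the reacting atoms form a ring of four atoms.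

As someone who makes molecules and only reads calculations, I want to know two things. How high is the climb for splitting this ring? And how does the answer differ when the same structures are handed to another level of theory?

A word on bookkeeping comes before any energy: barriers are counted from the minimum at the reactant end of the path; unless something else is named they are given in electronic energy, in the gas phase, at B3LYP-D3(BJ)/def2-SVP. The saddle point and the minima on both sides were optimised at that level, and every other level is a single point on those structures.

For the ring opening itself the calculation finds a barrier of 46.8 kcal/mol in electronic energy above the minimum at the reactant end of the path at B3LYP-D3(BJ)/def2-SVP in the gas phase. The two fragments, still sitting next to each other at the product end, come with a reaction energy of 31.3 kcal/mol in electronic energy between the minima at the two ends of the path at B3LYP-D3(BJ)/def2-SVP in the gas phase.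

What does the dispersion correction contribute? Leaving it out gives a barrier of 47.3 kcal/mol in electronic energy above the minimum at the reactant end of the path at B3LYP/def2-SVP//B3LYP-D3(BJ)/def2-SVP in the gas phase. Here at B3LYP-D3(BJ)/def2-SVP, in electronic energy, the D3(BJ) dispersion term moves the barrier, counted from the minimum at the reactant end of the path, by 0.5 kcal/mol, which counts as about the same.

Next comes a different functional with a triple-zeta basis set. For the ring opening this yields a barrier of 50.7 kcal/mol in electronic energy above the minimum at the reactant end of the path at M06-2X/def2-TZVP//B3LYP-D3(BJ)/def2-SVP in the gas phase, beside a reaction energy of 31.3 kcal/mol in electronic energy between the minima at the two ends of the path at M06-2X/def2-TZVP//B3LYP-D3(BJ)/def2-SVP in the gas phase. As for the shift, going from B3LYP-D3(BJ)/def2-SVP to M06-2X/def2-TZVP//B3LYP-D3(BJ)/def2-SVP, in electronic energy in the gas phase, raises the barrier, counted from the minimum at the reactant end of the path, by 3.9 kcal/mol.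

The remaining level uses that same triple-zeta basis set with yet another functional. Its result for the climb is a barrier of 52.3 kcal/mol in electronic energy above the minimum at the reactant end of the path at ωB97M-V/def2-TZVP//B3LYP-D3(BJ)/def2-SVP in the gas phase. For the two ends of the path it has a reaction energy of 33.6 kcal/mol in electronic energy between the minima at the two ends of the path at ωB97M-V/def2-TZVP//B3LYP-D3(BJ)/def2-SVP in the gas phase. Against the level of the geometries, going from B3LYP-D3(BJ)/def2-SVP to ωB97M-V/def2-TZVP//B3LYP-D3(BJ)/def2-SVP, in electronic energy in the gas phase, raises the barrier, counted from the minimum at the reactant end of the path, by 5.6 kcal/mol.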